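What do the drawn structures say before any energy is asked for? The diene `C1CC1/[CH:2]=[CH:1]/[CH:5]=[CH2:6]` has a cyclopropyl ring on C2, while its other end, C6, is a plain methylene carbon. The partner `O=C[C:8](Br)=[CH2:4]` has both a bromine atom and an aldehyde group on C8, and its C4 is again a methylene end. The product `O=C[C@@:8]1(Br)[CH2:6][CH:5]=[CH:1][C@@H:2](C2CC2)[CH2:4]1` is a cyclohexene that keeps all these groups where they were.

Which bonds have to change for that? C6-C8 forms and C2-C4 forms. C6-C5 drops to a single bond, C1-C2 drops to a single bond, and C8-C4 drops to a single bond. C5-C1 rises to a double bond. At the saddle point the reacting atoms form a ring of six atoms, the diene is s-cis, and the approach is endo.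

A sceptic now asks what a barrier for this step means. A barrier is always a barrier at some level, counted from some zero, so the convention has to be fixed. For everything below, the level is B3LYP-D3(BJ)/def2-SVP in the gas phase and the energies are given in electronic energy, unless something else is named; a barrier is counted from the separated molecules. The saddle point and the minima on both sides were optimised there, and each further level is a single point on those structures.

What does leaving the level of the geometry do to the barrier? Start with the same functional in another basis set: in electronic energy in the gas phase, the change from B3LYP-D3(BJ)/def2-SVP to B3LYP-D3(BJ)/6-31G(d)//B3LYP-D3(BJ)/def2-SVP moves the barrier, counted from the separated molecules, by 0.5 kcal/mol, which counts as about the same. Next, what happens when the basis set is kept and the functional is exchanged? According to the single points, in electronic energy in the gas phase, the change from B3LYP-D3(BJ)/def2-SVP to ωB97X-D/def2-SVP//B3LYP-D3(BJ)/def2-SVP raises the barrier, counted from the separated molecules, by 3.6 kcal/mol. And when functional and basis set are both exchanged? Here in electronic energy in the gas phase, the change from B3LYP-D3(BJ)/def2-SVP to ωB97M-V/def2-TZVP//B3LYP-D3(BJ)/def2-SVP raises the barrier, counted from the separated molecules, by 6.5 kcal/mol.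

Shifts alone do not say how high the step stands, so the heights themselves have to be named. The optimisation level gives a 9.1 kcal/mol barrier in electronic energy above the separated molecules at B3LYP-D3(BJ)/def2-SVP in the gas phase. With the other basis set the computed value is an 8.6 kcal/mol barrier in electronic energy above the separated molecules at B3LYP-D3(BJ)/6-31G(d)//B3LYP-D3(BJ)/def2-SVP in the gas phase. The third level in this order yields a 12.7 kcal/mol barrier in electronic energy above the separated molecules at ωB97X-D/def2-SVP//B3LYP-D3(BJ)/def2-SVP in the gas phase. The fourth comes out as a 15.5 kcal/mol barrier in electronic energy above the separated molecules at ωB97M-V/def2-TZVP//B3LYP-D3(BJ)/def2-SVP in the gas phase.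

How does the energy of the whole step, from two molecules to one ring, stand at the same four levels? The geometry's own level finds a reaction energy of -45.5 kcal/mol in electronic energy between the separate, relaxed molecules of the two sides at B3LYP-D3(BJ)/def2-SVP in the gas phase. Its companion in the other basis set has a reaction energy of -45.1 kcal/mol in electronic energy between the separate, relaxed molecules of the two sides at B3LYP-D3(BJ)/6-31G(d)//B3LYP-D3(BJ)/def2-SVP in the gas phase. Then comes a reaction energy of -52.8 kcal/mol in electronic energy between the separate, relaxed molecules of the two sides at ωB97X-D/def2-SVP//B3LYP-D3(BJ)/def2-SVP in the gas phase. The series closes with a reaction energy of -47.4 kcal/mol in electronic energy between the separate, relaxed molecules of the two sides at ωB97M-V/def2-TZVP//B3LYP-D3(BJ)/def2-SVP in the gas phase.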